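`O=C(C(F)(F)F)[C:4]([CH:10]=[C:3]=[O:2])=[O:9].[CH2:5]=[O:1]>>O=C(C(F)(F)F)[C:4]1=[CH:10][C:3](=[O:2])[O:1][CH2:5][O:9]1`

`O=C(C(F)(F)F)[C:4]([CH:10]=[C:3]=[O:2])=[O:9].C[CH:5]=[O:1]>>C[C@H:5]1[O:9][C:4](C(=O)C(F)(F)F)=[CH:10][C:3](=[O:2])[O:1]1`

Taken from left to right as drawn, the one reaction is a [4+2] cycloaddition of an alpha-oxoketene with a carbonyl compound to a 1,3-dioxin-4-one and so is the other.

Both reactions start from the same alpha-oxoketene, in which C3 bears O2, C4 bears O9 and a trifluoroacetyl group, and C10 stands between C3 and C4. On the left-hand side of the hydrogen member this ketene stands beside formaldehyde, `[CH2:5]=[O:1]`; on the left-hand side of the methyl member it stands beside acetaldehyde, `C[CH:5]=[O:1]`. Each of these two carbonyl compounds brings in C5 and O1. The right-hand side of each reaction is a single molecule with a six-membered ring of C4, C10, C3, O1, C5 and O9: `[O:2]=[C:3]1[CH:10]=[C:4](C(=O)C(F)(F)F)[O:9][CH2:5][O:1]1` for the hydrogen member and `C[C@@H:5]1[O:1][C:3](=[O:2])[CH:10]=[C:4](C(=O)C(F)(F)F)[O:9]1` for the methyl member. Two bonds are new on the right-hand side, O9-C5 and C3-O1. C5-O1, O9-C4 and C10-C3 each drop to a single bond, and C4-C10 rises to a double bond. The one group that is changed sits directly on C5, an atom whose bonds change: a hydrogen in the hydrogen member, a methyl group in the methyl member. On the left-hand side that group stands on the carbonyl carbon, and on the right-hand side on the ring carbon between O1 and O9.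

The four reaction energies are electronic energies, computed for the gas phase; which member has the lower, that is the more negative, reaction energy is said only for differences above 1.0 kcal/mol; for both members the reaction energy is taken between the separate, relaxed molecules of the two sides, right-hand side less left-hand side; the four numbers rest on the structures optimised at B3LYP-D3(BJ)/def2-SVP.

The hydrogen member's reaction energy at B3LYP-D3(BJ)/def2-SVP amounts to -33.4 kcal/mol, the methyl member's to -31.6 kcal/mol: a difference of 1.8 kcal/mol, and the hydrogen member lies lower.

At B3LYP-D3(BJ)/def2-TZVP the hydrogen member shows a reaction energy of -27.2 kcal/mol, the methyl member one of -24.8 kcal/mol, so that the hydrogen member lies 2.4 kcal/mol lower.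

The difference, the methyl member's reaction energy less the hydrogen member's, is itself a reaction energy: that of a formal exchange, the methyl member's reaction run forwards and the hydrogen member's run backwards.

Between B3LYP-D3(BJ)/def2-SVP and B3LYP-D3(BJ)/def2-TZVP the shifts in reaction energy are +6.2 kcal/mol for the hydrogen member, +6.8 kcal/mol for the methyl member; the difference reads +1.8 kcal/mol at B3LYP-D3(BJ)/def2-SVP and +2.4 kcal/mol at B3LYP-D3(BJ)/def2-TZVP and so changes by 0.6 kcal/mol.

From 468 reactions of this class 824 pairs were formed and counted: this change of level shifts a reaction energy by 7.5 kcal/mol and the difference within a pair by 0.5 kcal/mol, median sizes; in eight pairs out of ten the difference changes by at most 1.0 kcal/mol; of 551 pairs with a lower member at B3LYP-D3(BJ)/def2-SVP, that member is still the lower at B3LYP-D3(BJ)/def2-TZVP in 502, the other one in none, and the call is too close in 49; this pair was itself counted.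

For a pair of the class that was not counted, the difference at B3LYP-D3(BJ)/def2-SVP serves as the estimate at B3LYP-D3(BJ)/def2-TZVP, to within 1.0 kcal/mol eight times out of ten; of the 551 ranked pairs the ranking survives in 502; for a single reaction energy the median shift is 7.5 kcal/mol, two times the difference's 0.5 kcal/mol or more; whether either level is right in itself, these counts do not say.

This pair: a change of 0.6 kcal/mol in the difference, within the 1.0 kcal/mol that covers eight pairs in ten; the ranking is the same both times: the hydrogen member lies lower at B3LYP-D3(BJ)/def2-SVP and at B3LYP-D3(BJ)/def2-TZVP.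

How often such an estimate holds was counted on some computed cases of the class; for further cases it may hold less often.

The reaction energies are better taken from ωB97M-V/def2-TZVP, which on the same geometries gives -32.6 kcal/mol for the hydrogen member and -31.0 kcal/mol for the methyl member.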